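What happens at the reacting atoms of the step `N#C[c:8]1[cH:5][cH:2]o[cH:4]1.c1csc([CH:6]=[O:9])c1>>N#C[C:8]1=[CH:5][C@@H:2]2O[C@H:4]1[O:9][C@@H:6]2c1cccs1`, and how high is its barrier?

One molecule, `N#C[c:8]1[cH:5][cH:2]o[cH:4]1`, is a furan: its five-membered ring holds C2, C5, C8, C4 and one oxygen, and that oxygen is bonded to both C2 and C4. A cyano group sits on C8, the ring carbon next to C4, while C2, C4 and C5 each bear one hydrogen. The other molecule, `[O:9]=[CH:6]c1cccs1`, is an aldehyde: C6 bears one hydrogen, is double-bonded to O9, and carries a thiophene ring, attached through the ring carbon next to sulfur.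

As drawn, from left to right, this step is a hetero-Diels-Alder reaction of a diene with a heterodienophile.

The diene is the carbon chain C2, C5, C8, C4 of the furan, written with double bonds C2-C5 and C8-C4; its two ends, C2 and C4, both stand on the ring oxygen. The heterodienophile is the carbon-oxygen double bond C6-O9. Two bonds form: C2-C6 joins one end of the diene to the aldehyde carbon, and C4-O9 joins the end next to the cyano-bearing carbon to the aldehyde oxygen. C2-C5 drops to a single bond, C8-C4 drops to a single bond, C6-O9 drops to a single bond, and C5-C8 rises to a double bond.

The product `N#C[C:8]1=[CH:5][C@@H:2]2O[C@H:4]1[O:9][C@@H:6]2c1cccs1` has a new six-membered ring of C2, C5, C8, C4, O9 and C6, in which the furan oxygen links C2 and C4. The cyano group now stands on the new double bond, at C8, and C6 bears hydrogen, the thiophene ring, C2 and O9.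

The geometries come from B3LYP-D3(BJ)/def2-SVP; the barriers, electronic energies in the gas phase, count from the separated molecules.

The barrier of this step: 26.8 kcal/mol at B3LYP-D3(BJ)/def2-SVP; 28.7 kcal/mol at ωB97M-V/def2-TZVP; the move, +1.9 kcal/mol.

For that change the class's median is +5.2 kcal/mol over 638 steps computed alike; eight of ten lie between +1.3 kcal/mol and +9.4 kcal/mol; this step lies inside that span.

What to allow for on a next step of this class computed alike: 4.2 kcal/mol around the barrier at B3LYP-D3(BJ)/def2-SVP with the class's median added, as in eight of ten or more of these steps.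

Held against this step: the sum, 32.0 kcal/mol, lies 3.3 kcal/mol from the barrier at ωB97M-V/def2-TZVP, 28.7 kcal/mol: inside the allowance.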